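`N#CC[C:4]#[N+:6][S-:2].CC[CH:8]=[C:9](C)C>>CC[C@H:8]1[S:2][N:6]=[C:4](CC#N)[C:9]1(C)C`

`[CH:4]#[N+:6][S-:2].CC[CH:8]=[C:9](C)C>>CC[C@H:8]1[S:2][N:6]=[CH:4][C:9]1(C)C`

One class holds both reactions shown: taken from left to right as drawn, either one is a 1,3-dipolar cycloaddition of a nitrile sulfide to an alkene.

Same in the cyanomethyl member and the hydrogen member: the alkene on the left-hand side, with its C9-C8 double bond, and the chain C4, N6, S2 of its partner, where C4-N6 is a triple bond, N6 bears the positive formal charge and S2 the negative one. Two molecules stand on the left-hand side of each reaction, and one stands on the right-hand side. That one molecule holds a five-membered ring. Its ring atoms, in order, are S2, N6, C4, C9 and C8. Two bonds form, the same in both members: C4-C9 and S2-C8. C4-N6 drops to a double bond and C9-C8 drops to a single bond. Both formal charges are gone on the right-hand side. The one group that changes is the group on C4: a cyanomethyl group, a methylene carrying a cyano group, in the cyanomethyl member, and a plain hydrogen in the hydrogen member. On the left-hand side that group sits directly on C4, an atom whose bonds change, at the carbon end of the chain. On the right-hand side it is still on C4, now a ring atom with N6 and C9 as ring neighbours. In the cyanomethyl member the methylene carbon is the atom bonded to C4, and the cyano group hangs on that methylene carbon.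

Lower means more negative or less positive, and a lower member is named only where the two differ by more than 1.0 kcal/mol; neither kind of energy has structures of its own: structures and harmonic frequencies are those of B3LYP-D3(BJ)/def2-SVP; both reaction energies are defined alike: the difference between the separate, relaxed molecules of the two sides, with the left-hand side subtracted; the reaction energies compared come from the single level B3LYP-D3(BJ)/def2-SVP, for the gas phase; free energy is meant at 298.15 K, with each molecule as an ideal gas at 1 atm; where two molecules become one, the free motion of two is traded for vibration in one, and the entropy so lost puts the reaction energy in free energy above the electronic one.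

For the reaction energy in electronic energy the calculation returns -50.3 kcal/mol for the cyanomethyl member and -45.2 kcal/mol for the hydrogen member: a difference of 5.1 kcal/mol, and the cyanomethyl member lies lower.

The cyanomethyl member has a reaction energy of -30.4 kcal/mol in free energy, the hydrogen member one of -27.2 kcal/mol: the cyanomethyl member is lower in reaction energy by 3.2 kcal/mol.

The difference, the hydrogen member's reaction energy less the cyanomethyl member's, is what a formal exchange would cost or give: the hydrogen member's reaction forwards together with the cyanomethyl member's backwards.

From electronic energy to free energy, +19.9 kcal/mol is the shift of the cyanomethyl member's reaction energy and +18.0 kcal/mol that of the hydrogen member's: the difference goes from +5.1 kcal/mol to +3.2 kcal/mol, a change of 1.9 kcal/mol.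

In this class, where 1,131 pairs of 621 reactions are counted, the median sizes are 17.4 kcal/mol for the shift of a reaction energy and 0.7 kcal/mol for the change of a difference; in eight pairs out of ten the change stays at 1.4 kcal/mol or less; for the 879 pairs that can be ranked in electronic energy, the ranking in free energy is the same in 802, reversed in none and too close to call in 77; this pair was itself counted.

For one more pair from the class, the difference in electronic energy is kept as the estimate in free energy, with 1.4 kcal/mol either way covering eight cases out of ten; the ranking is kept in 802 of 879 ranked pairs; single reaction energies are shifted at least twice as much, 17.4 kcal/mol against 0.7 kcal/mol in the median; the counts compare one setting with the other and give no verdict on the harmonic treatment.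

In this pair the difference changes by 1.9 kcal/mol, outside the rule's 1.4 kcal/mol; and the cyanomethyl member keeps the lower reaction energy from electronic energy to free energy.

How often such an estimate holds was counted on some computed cases of the class; for further cases it may hold less often.

With the geometries unchanged, a better level, ωB97M-V/def2-TZVP, gives electronic reaction energies of -58.9 kcal/mol for the cyanomethyl member and -52.9 kcal/mol for the hydrogen member.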